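Every bond stays in place across this step, and the start and end share a single drawing: `CC(C)([O:1][C:8](=O)[N:7]1[CH2:2][CH2:6][CH:4]([CH2:5][CH2:9]1)[O:3]C(c1nnn(c1)-c1cc(C(F)(F)F)c(cc1)Cl)=O)C`. All the motion belongs to the ring C2-C6-C4-C5-C9-N7, whose atoms keep their neighbours while the torsions about its bonds turn. The step is a piperidine ring passing out of its chair. Two groups ride on this ring, at opposite corners. N7 carries C8, the carbonyl carbon of a carbamate whose O1 holds a tert-butyl group; C4 carries O3, an ester oxygen leading through a carbonyl to a triazole, and that triazole bears a phenyl ring with chlorine and trifluoromethyl groups side by side. The neural network potential OrbMol v2 provided both energies and geometries. The drawing leaves several matters open. Which way does O3 point from C4 at the start? What shapes do the two minima take? How far does the ring pucker along the way, and how far does the carbamate tilt about C8-N7 at the top of the barrier? What does the passage cost? The potential aims to copy ωB97M-V/def2-TZVPD. The chair is the one in which O3 on C4 is axial. The path starts from this chair, which need not be the lower one. A chair lies at the start and a twist-boat at the end. In the chair the total pucker of the ring is 0.54 Å, at the top of the barrier 0.58 Å, in the twist-boat 0.74 Å. The tilt about C8-N7, counted from flat, is about 5° at the top of the barrier. Barriers count from the starting minimum, as gas-phase electronic energy. Passing from the chair to the twist-boat takes a barrier of 4.6 kcal/mol. The path began from one starting conformer. The end lies at 0.7 kcal/mol against the start, which counts as level. This is the first leg of a ring inversion; the way on to the other chair was not computed.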